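A: Start with what is drawn in `COC[C@H:5]1[CH:3]=[CH:7][CH2:1][S@:4](=O)[O:8]1`. It is a six-membered ring. C5 carries a methoxymethyl group and is bonded to O8. C1 is a methylene bonded to S4, and S4 carries O8 and one further oxygen. C3 and C7 share the ring double bond.

B: And the step itself?

A: Here it is in full: `COC[C@H:5]1[CH:3]=[CH:7][CH2:1][S@:4](=O)[O:8]1>>COC/[CH:5]=[CH:3]\[CH:7]=[CH2:1].O=[S:4]=[O:8]`. As drawn, from left to right, this step is a retro-hetero-Diels-Alder loss of sulfur dioxide from a sultine to a diene.

B: Which bonds change?

A: C1-S4 breaks and C5-O8 breaks. C7-C3 drops to a single bond. C1-C7 rises to a double bond, C3-C5 rises to a double bond, and O8-S4 gains double-bond character. The methoxymethyl group stays on C5, and the two fragments are a diene and sulfur dioxide.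

B: What would one estimate for the barrier from the structures alone?

A: The forecaster reasoned that the C5-O8 bond was weak. It reasoned that sulfur dioxide was an excellent leaving fragment. It expected a barrier below that of an all-carbon ring breaking apart the same way. The forecaster thought the methoxymethyl group would weaken C5-O8 slightly.

B: And the energy of the products?

A: The forecaster reasoned that adding sulfur dioxide to a diene released energy, so the reverse should cost a similar amount. It expected slightly more here because the diene geometry formed would be the less stable one.

B: Now the calculation.

A: What follows is electronic energy at ωB97M-V/def2-TZVP on geometries from B3LYP-D3(BJ)/def2-SVP in the gas phase wherever nothing else is named, with each barrier counted from the reactant at its lowest located minimum. This step's numbers are for its endo transition state. The step faces a barrier in electronic energy above the reactant at its lowest located minimum at ωB97M-V/def2-TZVP//B3LYP-D3(BJ)/def2-SVP in the gas phase that comes to 30.0 kcal/mol. The blind forecast of 21.0 kcal/mol for the barrier in electronic energy above the reactant at its lowest located minimum at ωB97M-V/def2-TZVP//B3LYP-D3(BJ)/def2-SVP in the gas phase came out 9.0 kcal/mol too low.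

B: Where else can the count begin?

A: At the minimum where the path itself starts. Counted from there, the step has a barrier in electronic energy above the minimum at the reactant end of the path at ωB97M-V/def2-TZVP//B3LYP-D3(BJ)/def2-SVP in the gas phase that comes to 27.6 kcal/mol.

B: What do other levels give on the same geometries?

A: The barrier in electronic energy above the reactant at its lowest located minimum in the gas phase, always with the saddle point and the minima on both sides as optimised at B3LYP-D3(BJ)/def2-SVP, comes to 24.1 kcal/mol at B3LYP-D3(BJ)/def2-SVP, 24.3 kcal/mol at B3LYP/6-31G(d), 19.6 kcal/mol at B3LYP-D3(BJ)/def2-TZVP and 30.0 kcal/mol at ωB97M-V/def2-TZVP.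

B: And set against the level of the geometries?

A: Set against B3LYP-D3(BJ)/def2-SVP, B3LYP/6-31G(d)//B3LYP-D3(BJ)/def2-SVP moves the barrier, counted from the reactant at its lowest located minimum, by 0.2 kcal/mol, which counts as about the same, both in electronic energy in the gas phase.

B: And the second comparison?

A: Set against B3LYP-D3(BJ)/def2-SVP, B3LYP-D3(BJ)/def2-TZVP//B3LYP-D3(BJ)/def2-SVP lowers the barrier, counted from the reactant at its lowest located minimum, by 4.5 kcal/mol, both in electronic energy in the gas phase.

B: Does a continuum medium change the barrier?

A: Going from the gas phase to a conductor-like polarizable continuum model of acetonitrile at B3LYP-D3(BJ)/def2-SVP, in electronic energy, moves the barrier, counted from the reactant at its lowest located minimum, by 0.1 kcal/mol, which counts as about the same; going from the gas phase to the SMD (solvation model based on density) continuum model of acetonitrile at B3LYP-D3(BJ)/def2-SVP, in electronic energy, moves the barrier, counted from the reactant at its lowest located minimum, by 0.0 kcal/mol, which counts as about the same.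

B: And the second solvent?

A: Going from the gas phase to a conductor-like polarizable continuum model of toluene at B3LYP-D3(BJ)/def2-SVP, in electronic energy, moves the barrier, counted from the reactant at its lowest located minimum, by 0.1 kcal/mol, which counts as about the same; going from the gas phase to the SMD (solvation model based on density) continuum model of toluene at B3LYP-D3(BJ)/def2-SVP, in electronic energy, moves the barrier, counted from the reactant at its lowest located minimum, by 0.0 kcal/mol, which counts as about the same.

B: Where does the step lead?

A: The step shows a reaction energy in electronic energy between the minima at the two ends of the path at ωB97M-V/def2-TZVP//B3LYP-D3(BJ)/def2-SVP in the gas phase that comes to 8.4 kcal/mol. It also shows a reaction energy in electronic energy between the minima at the two ends of the path at B3LYP-D3(BJ)/def2-SVP in the gas phase that comes to 9.1 kcal/mol. Separation brings a reaction energy in electronic energy between the separate, relaxed molecules of the two sides at ωB97M-V/def2-TZVP//B3LYP-D3(BJ)/def2-SVP in the gas phase that comes to 11.2 kcal/mol. The blind forecast of 10.0 kcal/mol for the reaction energy in electronic energy between the separate, relaxed molecules of the two sides at ωB97M-V/def2-TZVP//B3LYP-D3(BJ)/def2-SVP in the gas phase came out 1.2 kcal/mol too low, which counts as a hit.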